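Notes on one step: `C/[CH:2]=[CH:9]\C.C/[CH:8]=[N:5]\N>>C/[C-:8]=[N+:5](\N)[CH:2](C)[CH2:9]C`. The forecaster thought of a concerted ene-type group transfer on seeing these structures, with the hydrazone as the ene part and the alkene as the enophile. The forecaster reasoned that this transfer should differ from a normal ene reaction in one respect. It expected the electron pair from the C8-H8 bond to stay on C8 as a carbanion, and it expected N5 to become a positively charged nitrogen with four bonds.

Now the drawing itself. Partner A is `C/[CH:8]=[N:5]\N`, which bears H8, N5 and C8, and partner B is `C/[CH:2]=[CH:9]\C`, which bears C2 and C9. On partner A, C8 holds H8 and a methyl group and is double-bonded to N5, which carries an amino group. On partner B, C2 and C9 are the two alkene carbons, and each bears one methyl group. H8-C9 and N5-C2 form, C8-H8 breaks and C2-C9 drops to a single bond. The carbon-nitrogen double bond of partner A stays double as drawn, and the product carries a formal negative charge on C8 and a formal positive charge on N5. Going round the reacting atoms gives C8, H8, C9, C2, N5 and back to C8.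

Back to the forecast. The forecaster concluded that the product should be a zwitterion lying well above the separated reactants. The forecaster judged that the substituents should give little help. The amino group on N5 should raise its nucleophilicity only slightly, and the methyl on C8 should mildly destabilize the developing carbanion. The forecaster reasoned that the two methyl groups on the alkene should make it a poor enophile. The forecaster argued that an unactivated alkene taking up a hydrogen and a nitrogen at once should face a hard climb. The forecaster reasoned that a strongly endothermic step should have a late transition state resembling the zwitterion. It pictured H8 already close to C9, and it expected N5-C2 to be well on the way but still longer than a normal single bond.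

Now the energy of the climb. Unless something else is named, an energy here is an electronic energy at ωB97M-V/def2-TZVP on geometries from B3LYP-D3(BJ)/def2-SVP in the gas phase, and a barrier is counted from the separated molecules. Deforming the partners is where the cost begins: the electronic distortion energy of partner A at B3LYP-D3(BJ)/def2-SVP in the gas phase, 49.4 kcal/mol, is larger than that of partner B, 18.9 kcal/mol. The calculation then has an electronic interaction energy of -22.7 kcal/mol between the two distorted partners at the transition state at B3LYP-D3(BJ)/def2-SVP in the gas phase. The 49.4 kcal/mol of electronic energy to distort partner A, the 18.9 kcal/mol of electronic energy to distort partner B and the electronic interaction energy of -22.7 kcal/mol between them add up to the barrier of 45.6 kcal/mol in electronic energy above the separated molecules at B3LYP-D3(BJ)/def2-SVP in the gas phase. The computed climb comes to a 52.0 kcal/mol barrier in electronic energy above the separated molecules at ωB97M-V/def2-TZVP//B3LYP-D3(BJ)/def2-SVP in the gas phase. The blind forecast of 46.0 kcal/mol for the barrier in electronic energy above the separated molecules at ωB97M-V/def2-TZVP//B3LYP-D3(BJ)/def2-SVP in the gas phase was 6.0 kcal/mol too low.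

How far apart are the atoms at the saddle point? The migrating hydrogen comes next. The bond it leaves has C8-H8 at 1.09 Å at the reactant end of the path, beside C8-H8 at 1.49 Å at the transition state. For the receiving carbon the optimised structures give H8-C9 at 1.10 Å at the product end of the path, against H8-C9 at 1.33 Å at the transition state. The forecast of 1.35 Å for H8-C9 was 0.02 Å too long, which counts as a hit. The remaining distance is the nitrogen-carbon one, with N5-C2 at 1.49 Å at the product end of the path set beside N5-C2 at 1.96 Å at the transition state. The forecast of 1.80 Å for N5-C2 was 0.16 Å too short.

What does the motion over the saddle look like? The calculation has a single imaginary frequency of 1093i cm-1. H8-C9 makes up 52% of the stretching of the three forming and breaking bonds in the imaginary mode, and C8-H8 makes up 47% of the stretching of the three forming and breaking bonds in the imaginary mode. N5-C2 makes up 1% of the stretching of the three forming and breaking bonds in the imaginary mode.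

How far have the bonds come? By bond order is meant the Wiberg bond order in the IAO basis, by charge the IAO charge, at B3LYP-D3(BJ)/def2-SVP. The saddle point carries a C8-H8 bond order of 0.40 at the transition state, an H8-C9 bond order of 0.51 and an N5-C2 bond order of 0.45. The old double bond carries a C2-C9 bond order of 1.28. Along the path C8-H8 and H8-C9 change together. On average the three forming and breaking bonds stand at 53% of their change in bond order at the transition state. The blind forecast that the transition state would be late does not hold: the transition state is central.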